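A: Read the two reactants as drawn: the isopropoxy member `CC(C)O[C@H:8]1[CH2:9][C@@H:11]2[CH:10]=[CH:6][C@H:5]1[CH:4]=[CH:1]2` and the trifluoroacetyl member `O=C(C(F)(F)F)[C@@H:8]1[CH2:9][C@@H:11]2[CH:10]=[CH:6][C@H:5]1[CH:4]=[CH:1]2`. Each has a six-membered ring with two double bonds, spanned by a two-carbon bridge. The bridge is C8 and C9. C9 is a bare methylene tied to C11. C8 is tied to C5 and carries the group that varies: isopropoxy through its oxygen in one member, trifluoroacetyl through its carbonyl carbon in the other.

B: What happens to them?

A: The isopropoxy reaction as drawn is `CC(C)O[C@H:8]1[CH2:9][C@@H:11]2[CH:10]=[CH:6][C@H:5]1[CH:4]=[CH:1]2>>CC(C)O[CH:8]=[CH2:9].[cH:11]1[cH:10][cH:6][cH:5][cH:4][cH:1]1`, and its trifluoroacetyl twin is `O=C(C(F)(F)F)[C@@H:8]1[CH2:9][C@@H:11]2[CH:10]=[CH:6][C@H:5]1[CH:4]=[CH:1]2>>O=C(C(F)(F)F)[CH:8]=[CH2:9].[cH:11]1[cH:10][cH:6][cH:5][cH:4][cH:1]1`. C11-C9 and C5-C8 break. C8 and C9 leave as a substituted ethylene, and the six ring carbons end up as benzene. The varied group sits directly on a reacting atom: C8 loses its bond to C5 and ends up doubly bound to C9.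

B: What would one expect from the structures alone?

A: The forecaster reasoned that the carbonyl of the trifluoroacetyl group could take up the character developing at C8 as C5-C8 stretched. The forecaster thought that an electron-poor alkene fragment would leave with ease. It reasoned that an isopropoxy group would offer less stabilization in the stretched transition state. The forecaster expected the trifluoroacetyl member to have the lower barrier, and it guessed a figure for the gap. The setting, unless another is named: electronic energy, ωB97M-V/def2-TZVP//B3LYP-D3(BJ)/def2-SVP, the gas phase, with a barrier measured from the reactant at its lowest located minimum. On the order of the two members, the blind forecast that the trifluoroacetyl member would have the lower barrier holds: the barrier in electronic energy above the reactant at its lowest located minimum at ωB97M-V/def2-TZVP//B3LYP-D3(BJ)/def2-SVP in the gas phase for the isopropoxy member, 35.3 kcal/mol, is higher than that for the trifluoroacetyl member, 26.8 kcal/mol. The blind forecast of 3.0 kcal/mol for the gap by which the trifluoroacetyl member would lie below the other, both barriers taken in electronic energy above the reactant at its lowest located minimum at ωB97M-V/def2-TZVP//B3LYP-D3(BJ)/def2-SVP in the gas phase, came out 5.5 kcal/mol too small.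

B: How far apart do the two barriers stand?

A: In the calculation, the barrier in electronic energy above the reactant at its lowest located minimum at ωB97M-V/def2-TZVP//B3LYP-D3(BJ)/def2-SVP in the gas phase of the isopropoxy member lies 8.5 kcal/mol above that of the trifluoroacetyl member.

B: Now each transition state. The group stands on C8, and the next bond to ask about is C5-C8.

A: At that bond, C5-C8 at the transition state of the trifluoroacetyl member, 2.38 Å, is longer than that bond at the transition state of the isopropoxy member, 2.34 Å.

B: And at the other end of the bridge, where C9 carries no group?

A: There, C11-C9 at the transition state of the trifluoroacetyl member, 1.81 Å, is shorter than that bond at the transition state of the isopropoxy member, 1.92 Å.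

B: Within each member, how do the two breaking bonds stand to each other?

A: Bond orders are Wiberg bond orders in the IAO basis, at B3LYP-D3(BJ)/def2-SVP. In the calculation, C5-C8 is further along than C11-C9 at the transition state of the trifluoroacetyl member, and at the transition state of the isopropoxy member, C5-C8 is further along than C11-C9.

B: And the two bonds as a pair, how far have they come?

A: The mean share of their change in bond order that the two breaking bonds have made at the transition state of the trifluoroacetyl member, 49%, and that at the transition state of the isopropoxy member, 51%, are about the same, and the transition state is central in both members.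

B: How evenly do they change?

A: As computed, the synchronicity at the transition state of the trifluoroacetyl member, 0.65, is smaller than that at the transition state of the isopropoxy member, 0.79.

B: Where does the step end, with the ethylene and benzene apart?

A: At the end of the step, the reaction energy in electronic energy between the separate, relaxed molecules of the two sides at ωB97M-V/def2-TZVP//B3LYP-D3(BJ)/def2-SVP in the gas phase for the trifluoroacetyl member, -0.7 kcal/mol, is higher than that for the isopropoxy member, -4.3 kcal/mol.

B: What do the barriers look like at the level of the geometries?

A: There, the barrier in electronic energy above the reactant at its lowest located minimum at B3LYP-D3(BJ)/def2-SVP in the gas phase for the trifluoroacetyl member, 18.2 kcal/mol, is lower than that for the isopropoxy member, 27.2 kcal/mol.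

B: Does the C11-C9 distance at the transition state go along with the barrier in this pair?

A: In this pair the lower barrier in electronic energy above the reactant at its lowest located minimum at ωB97M-V/def2-TZVP//B3LYP-D3(BJ)/def2-SVP in the gas phase goes with the shorter C11-C9 distance at the transition state.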